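`COC(OC)/[CH:9]=[CH:6]/[O:3][CH2:4]/[CH:1]=[CH:8]/C>>COC(OC)[C@H:9]([C@H:8](C)[CH:1]=[CH2:4])[CH:6]=[O:3]`

`C/[CH:8]=[CH:1]/[CH2:4][O:3]/[CH:6]=[CH:9]/C1CC1>>C[C@H:8]([CH:1]=[CH2:4])[C@@H:9](C1CC1)[CH:6]=[O:3]`

Taken from left to right as drawn, the one reaction is a Claisen-type [3,3]-sigmatropic rearrangement of an allyl vinyl or allyl aryl ether, sulfide or amine and so is the other.

The single change between the two structures is the group on C9: a dimethoxymethyl group in the dimethoxymethyl member, a cyclopropyl group in the cyclopropyl member. The left-hand side of each reaction is an open-chain ether. Its oxygen, O3, is bonded to C6 and to C4. C6 is double-bonded to C9, C4 is attached to C1, C1 is double-bonded to C8, and C8 carries a methyl group. The right-hand side of each reaction is an open-chain aldehyde with a terminal alkene: C6 is the aldehyde carbon, and C1 and C4 make up the vinyl group on C8. In both reactions C9-C8 forms and O3-C4 breaks. C6-O3 rises to a double bond and C4-C1 rises to a double bond, while C9-C6 drops to a single bond and C1-C8 drops to a single bond. The changed group sits directly on C9, an atom whose bonds change, on both sides of each reaction. In the dimethoxymethyl member the attached carbon bears two methoxy groups, and in the cyclopropyl member it is one corner of a three-membered ring; both of those stand one atom out from C9.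

The four reaction energies are electronic energies, computed at B3LYP-D3(BJ)/def2-SVP; right-hand side less left-hand side, taken between the reactant and the product, each at its lowest located minimum: that is either member's reaction energy; the same structures, those optimised in the gas phase, are used in both media; two reaction energies within 1.0 kcal/mol of each other are too close to call; otherwise the more negative one is named as the lower.

In the gas phase, -14.7 kcal/mol is computed as the reaction energy of the dimethoxymethyl member, -13.4 kcal/mol as that of the cyclopropyl member; the two differ by 1.3 kcal/mol, with the dimethoxymethyl member the lower.

Taken in a conductor-like polarizable continuum model of acetonitrile, the reaction energy is -15.9 kcal/mol in the dimethoxymethyl member's case and -14.4 kcal/mol in the cyclopropyl member's, so that the dimethoxymethyl member lies 1.5 kcal/mol lower.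

On paper, the cyclopropyl member's reaction forwards and the dimethoxymethyl member's backwards add up to an exchange, whose energy is the cyclopropyl member's reaction energy less the dimethoxymethyl member's.

The shifts from the gas phase to the conductor-like model of acetonitrile are -1.2 kcal/mol (the dimethoxymethyl member) and -1.0 kcal/mol (the cyclopropyl member); the difference was +1.3 kcal/mol and becomes +1.5 kcal/mol: a change of 0.2 kcal/mol.

Within the class (1,477 counted pairs from 1,515 reactions), one reaction energy shifts by 1.1 kcal/mol and a pair's difference by 0.5 kcal/mol (median sizes); in eight pairs out of ten the difference changes by 1.1 kcal/mol at most; a lower member is named in the gas phase in 1,083 pairs; in the conductor-like model of acetonitrile that member stays lower in 952, gives way in none, and the call is too close in 131; this pair was itself counted.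

For one more pair from the class, the difference in the gas phase is kept as the estimate in the conductor-like model of acetonitrile, with 1.1 kcal/mol either way covering eight cases out of ten; the ranking is kept in 952 of 1,083 ranked pairs; single reaction energies are shifted at least twice as much, 1.1 kcal/mol against 0.5 kcal/mol in the median; whether the continuum model is right in itself, these counts do not say.

Held against that rule, this pair's difference changes by 0.2 kcal/mol, within the rule's 1.1 kcal/mol; the ranking is the same both times: the dimethoxymethyl member lies lower in the gas phase and in the conductor-like model of acetonitrile.

How often such an estimate holds was counted on some computed cases of the class; for further cases it may hold less often.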